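The diene `[CH2:8]=[CH:2]/[CH:1]=[CH:4]/C` carries a methyl group on C4, while its other terminus, C8, is an unsubstituted methylene end. Between them lie C1 and C2. The second molecule, `O=C/[CH:6]=[CH:5]/Cl`, has one carbon-carbon double bond, C6-C5, with the aldehyde group on C6 and the chlorine atom on C5.

Which bonds must change to reach `C[C@H:4]1[CH:1]=[CH:2][CH2:8][C@@H:6](C=O)[C@@H:5]1Cl`? C8-C6 forms and C4-C5 forms, so the methyl-bearing carbon ends up next to the chlorine-bearing carbon, and the methylene end next to the carbon with the aldehyde group. C8-C2 drops to a single bond, C1-C4 drops to a single bond, and C6-C5 drops to a single bond. C2-C1 rises to a double bond. The product as drawn is a cyclohexene with three stereocentres in a row, at C4, C5 and C6.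

What does the saddle point look like? The reacting atoms form a ring of six atoms there, with the diene s-cis and the approach endo. This saddle point and the minima on both sides of it were optimised at B3LYP-D3(BJ)/def2-SVP; all other levels are single points on those geometries.

How high is the barrier at the level of the geometries? A convention comes before any energy: barriers are counted from the separated molecules; unless something else is named they are given in electronic energy, in the gas phase, at B3LYP-D3(BJ)/def2-SVP. For this step the optimisation level yields a barrier in electronic energy above the separated molecules at B3LYP-D3(BJ)/def2-SVP in the gas phase that comes to 10.3 kcal/mol. The matching energy of the whole step is a -43.4 kcal/mol reaction energy in electronic energy between the separate, relaxed molecules of the two sides at B3LYP-D3(BJ)/def2-SVP in the gas phase.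

What remains when the dispersion term is left out and the basis set is kept? The calculation then finds a barrier in electronic energy above the separated molecules at B3LYP/def2-SVP//B3LYP-D3(BJ)/def2-SVP in the gas phase that comes to 22.1 kcal/mol. Put as a difference, at B3LYP-D3(BJ)/def2-SVP, in electronic energy, the D3(BJ) dispersion term lowers the barrier, counted from the separated molecules, by 11.8 kcal/mol.

What does B3LYP-D3(BJ)/def2-TZVP give on the same geometries? The single points return a barrier in electronic energy above the separated molecules at B3LYP-D3(BJ)/def2-TZVP//B3LYP-D3(BJ)/def2-SVP in the gas phase that comes to 15.2 kcal/mol. As a shift, going from B3LYP-D3(BJ)/def2-SVP to B3LYP-D3(BJ)/def2-TZVP//B3LYP-D3(BJ)/def2-SVP, in electronic energy in the gas phase, raises the barrier, counted from the separated molecules, by 4.9 kcal/mol. For the step as a whole this level has a -34.9 kcal/mol reaction energy in electronic energy between the separate, relaxed molecules of the two sides at B3LYP-D3(BJ)/def2-TZVP//B3LYP-D3(BJ)/def2-SVP in the gas phase.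

What does PBE0-D3(BJ)/def2-TZVP give? Here one obtains a barrier in electronic energy above the separated molecules at PBE0-D3(BJ)/def2-TZVP//B3LYP-D3(BJ)/def2-SVP in the gas phase that comes to 12.6 kcal/mol. Against the level of the geometries, going from B3LYP-D3(BJ)/def2-SVP to PBE0-D3(BJ)/def2-TZVP//B3LYP-D3(BJ)/def2-SVP, in electronic energy in the gas phase, raises the barrier, counted from the separated molecules, by 2.4 kcal/mol. The product side comes out with a -45.8 kcal/mol reaction energy in electronic energy between the separate, relaxed molecules of the two sides at PBE0-D3(BJ)/def2-TZVP//B3LYP-D3(BJ)/def2-SVP in the gas phase.

One level is left, and what is its barrier? The computed value is a barrier in electronic energy above the separated molecules at ωB97X-D/6-311+G(d,p)//B3LYP-D3(BJ)/def2-SVP in the gas phase that comes to 17.1 kcal/mol. Here going from B3LYP-D3(BJ)/def2-SVP to ωB97X-D/6-311+G(d,p)//B3LYP-D3(BJ)/def2-SVP, in electronic energy in the gas phase, raises the barrier, counted from the separated molecules, by 6.8 kcal/mol. The energy of the step at this last level is a -45.9 kcal/mol reaction energy in electronic energy between the separate, relaxed molecules of the two sides at ωB97X-D/6-311+G(d,p)//B3LYP-D3(BJ)/def2-SVP in the gas phase.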